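`N#Cc1cccc([C:2]2=[CH:8][CH2:9][CH2:3]2)c1>>N#Cc1cccc([C:2]([CH:8]=[CH2:9])=[CH2:3])c1`

`Clc1ccccc1[C:2]1=[CH:8][CH2:9][CH2:3]1>>Clc1ccccc1[C:2]([CH:8]=[CH2:9])=[CH2:3]`

Read from left to right, both reactions drawn here are of one class: each is an electrocyclic ring opening of a cyclobutene.

The single change between the two structures lies on the benzene ring attached to C2: the 3-cyanophenyl member carries a cyano group meta to the ring carbon bonded to C2, and the 2-chlorophenyl member carries a chlorine atom ortho to that carbon. Each reactant is an aryl-substituted cyclobutene, a four-membered carbon ring holding one double bond. Going round that ring from the carbon bearing the aryl group, the atoms in both members are C2, C8, C9 and C3, with the double bond between C2 and C8. C9-C3, the single bond opposite that double bond, breaks, and no new bond joins atoms that were apart. C8-C2 drops to a single bond, and C9-C8 and C2-C3 each rise to a double bond. C2 is not an end of the breaking bond; it stands next to C3, which is. The aryl group is on C2, and the changed substituent is on that aryl ring, away from the reacting atoms. Each product is an open-chain diene with the aryl group on C2 and a methylene end at each of C3 and C9.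

The barriers are given in electronic energy, all of them at B3LYP-D3(BJ)/def2-SVP; the energies in both media rest on the geometries optimised in the gas phase; which barrier is the lower is said only for gaps over 1.0 kcal/mol; either member's barrier starts from the reactant at its lowest located minimum.

The 3-cyanophenyl member's barrier stands at 35.4 kcal/mol and the 2-chlorophenyl member's at 36.6 kcal/mol in the gas phase; between the two lies a gap of 1.2 kcal/mol, the 3-cyanophenyl member being the lower.

The 3-cyanophenyl member comes to a barrier of 35.3 kcal/mol in a conductor-like polarizable continuum model of acetonitrile, the 2-chlorophenyl member to one of 36.3 kcal/mol; with 1.0 kcal/mol between the two, the barriers are too close to call.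

Going from the gas phase to the conductor-like model of acetonitrile, the barrier of the 3-cyanophenyl member moves by -0.1 kcal/mol, that of the 2-chlorophenyl member by -0.3 kcal/mol: the gap (the 2-chlorophenyl member's barrier less the 3-cyanophenyl member's) goes from +1.2 kcal/mol to +1.0 kcal/mol and so moves by 0.2 kcal/mol.

Among 177 counted pairs that 120 reactions of the class form, by size, the median move is 0.2 kcal/mol for a barrier and 0.2 kcal/mol for a gap, and eight gaps of ten move by 0.4 kcal/mol or less; of the 110 pairs whose gap is called in the gas phase, the order in the conductor-like model of acetonitrile is the same in 108, the reverse in none and too close to call in 2; this pair is one of those counted.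

Turning to a further pair of the class, the gap in the gas phase carries over to the conductor-like model of acetonitrile as it is, within 0.4 kcal/mol in eight cases of ten; the barriers themselves move no further in this class: 0.2 kcal/mol in the median against 0.2 kcal/mol; the 0.4 kcal/mol comes from the spread of the gaps' moves and says nothing of the error of the continuum model.

Worked on this pair: a move of 0.2 kcal/mol, within the allowance of 0.4 kcal/mol; the pair's order, called in the gas phase, comes too close to call in the conductor-like model of acetonitrile.

How often such an estimate holds was counted on some computed cases of the class; for further cases it may hold less often.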